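Student: Can you take me through this ring closure along its path, from one end to the other?

Tutor: Gladly, and take it slowly, because everything starts from the drawing: `CS(=O)(=O)[C-:7]([N+:2](C)=[CH2:3])[C:8](C1OCCO1)=[O:1]>>CS(=O)(=O)[C:7]1=[C:8](C2OCCO2)[O:1][CH2:3][N:2]1C`. C7 carries the formal minus charge, and a methylsulfonyl group sits on it. C7 has three neighbours: the sulfur of that group, N2 and C8. N2 carries the formal plus charge and a methyl group, and it is drawn double-bonded to C3, a methylene end. C8 is a carbonyl carbon, double-bonded to O1, and it also bears a further substituent. That substituent is a saturated ring of five atoms, two of them oxygen. C3 bears two hydrogens, and O1 has C8 as its only neighbour. Read along the chain and you meet C3, N2, C7, C8 and O1 in a row, so joining the two ends closes a ring. The new ring in the product has five members. As drawn, from left to right, this step is a ring closure of an acyl azomethine ylide to a 4-oxazoline.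

Now compare the two sides of the drawing. In the product, C3-O1 is a new bond. N2-C3 drops to a single bond, C8-O1 drops to a single bond, and C7-C8 rises to a double bond. The product carries no formal charges.

The drawing leaves open how high the path climbs and where its summit stands. For that we turn to the calculation. Unless something else is named, an energy here is an electronic energy at B3LYP-D3(BJ)/def2-SVP in the gas phase and a barrier is counted from the minimum at the reactant end of the path. By bond order is meant the Wiberg bond order in the IAO basis. Along the path the bonds change in one stage.

Now keep your eye on C3 and O1. 26% into the stretch of the path in which the bonds change, the electronic energy at B3LYP-D3(BJ)/def2-SVP in the gas phase stands at 3.3 kcal/mol above the minimum at the reactant end of the path; C3-O1 is 2.25 Å long (bond order 0.22).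

Next, the top of the climb. Where does the transition state lie? The transition state comes at 53% of the stretch of the path in which the bonds change. How high is the barrier? The calculation gives a barrier of 4.6 kcal/mol at B3LYP-D3(BJ)/def2-SVP in the gas phase, in electronic energy, above the minimum at the reactant end of the path. Beside it stands a barrier of 2.0 kcal/mol at ωB97M-V/def2-TZVP//B3LYP-D3(BJ)/def2-SVP in the gas phase, in electronic energy, above the minimum at the reactant end of the path.

How far has the forming bond C3-O1 changed at the transition state? At the transition state the forming bond stands at 38% of its change in bond order; under 40% counts as early and over 60% as late, so it is early; the per cent of the stretch measures something else, the place on the way. At what point on the path is C3-O1 half changed? C3-O1 is half changed at 62% of the stretch of the path in which the bonds change.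

Then return to C3-O1 on the other side of the barrier. 99% into the stretch of the path in which the bonds change, the electronic energy at B3LYP-D3(BJ)/def2-SVP in the gas phase stands at 4.5 kcal/mol below the minimum at the reactant end of the path; C3-O1 is 1.50 Å long (bond order 0.85). The path goes on beyond the point at 99% of that stretch: the energy there is still 3.0 kcal/mol above the minimum at the product end of the path. The calculation finds a -7.5 kcal/mol reaction energy at B3LYP-D3(BJ)/def2-SVP in the gas phase, in electronic energy, between the minima at the two ends of the path. On the same geometries the more reliable ωB97M-V/def2-TZVP gives this step a reaction energy of -14.9 kcal/mol.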